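The diene `[CH2:9]=[CH:2]/[CH:8]=[CH:1]\Cl` carries a chlorine on C1, at one terminus of its four-carbon chain, while the other terminus, C9, is a plain methylene end. In `O=C1[CH:5]=[CH:4]C(=O)C(Cl)=C1` the reacting pair C4 and C5 bears only hydrogen, and each of the two atoms stands next to a carbonyl group; the chlorine of this six-membered ring sits on its other double bond. C9-C4 forms and C1-C5 forms, C2-C8 rises to a double bond, C2-C9, C1-C8 and C4-C5 drop to single bonds, and the product is `O=C1C=C(Cl)C(=O)[C@H]2CC=C[C@@H](Cl)[C@@H]12`. At the transition state the reacting atoms make a ring of six, in the exo arrangement.

The forecaster reasoned that the two carbonyl groups pull electron density from the reacting double bond, so that the barrier should lie below that of an unactivated alkene. It expected the chlorine on C1 to get in the way of the approaching partner and to push the barrier back up. For the reaction energy, the forecaster argued that turning two pi bonds into two sigma bonds should release energy, but that the ring would pay for the conjugation given up with its carbonyl groups.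

A convention comes before any value: unless something else is named, an energy here is an electronic energy at ωB97M-V/def2-TZVP on geometries from B3LYP-D3(BJ)/def2-SVP in the gas phase, and a barrier is counted from the separated molecules. For this saddle point the calculation gives a barrier in electronic energy above the separated molecules at ωB97M-V/def2-TZVP//B3LYP-D3(BJ)/def2-SVP in the gas phase that comes to 22.3 kcal/mol. On the height of the climb, the blind forecast of 17.0 kcal/mol for the barrier in electronic energy above the separated molecules at ωB97M-V/def2-TZVP//B3LYP-D3(BJ)/def2-SVP in the gas phase lies 5.3 kcal/mol under the calculated value. The product side enters with a -43.8 kcal/mol reaction energy in electronic energy between the separate, relaxed molecules of the two sides at ωB97M-V/def2-TZVP//B3LYP-D3(BJ)/def2-SVP in the gas phase. The blind forecast of -28.0 kcal/mol for the reaction energy in electronic energy between the separate, relaxed molecules of the two sides at ωB97M-V/def2-TZVP//B3LYP-D3(BJ)/def2-SVP in the gas phase lies 15.8 kcal/mol over the calculated value.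

The same saddle point can be quoted in other kinds of energy. Zero-point energy is the vibrational energy that a molecule keeps even in its lowest vibrational state. With it included one finds a barrier in electronic energy with zero-point energy above the separated molecules at ωB97M-V/def2-TZVP//B3LYP-D3(BJ)/def2-SVP in the gas phase that comes to 23.8 kcal/mol. The enthalpy version is a barrier in enthalpy above the separated molecules at ωB97M-V/def2-TZVP//B3LYP-D3(BJ)/def2-SVP in the gas phase that comes to 23.1 kcal/mol. Next comes a barrier in free energy (harmonic, 1 atm) above the separated molecules at ωB97M-V/def2-TZVP//B3LYP-D3(BJ)/def2-SVP in the gas phase that comes to 37.7 kcal/mol. Treating the low modes differently yields a barrier in free energy (low modes after Grimme, 1 atm) above the separated molecules at ωB97M-V/def2-TZVP//B3LYP-D3(BJ)/def2-SVP in the gas phase that comes to 38.3 kcal/mol, and changing the standard state as well yields a barrier in free energy (low modes after Grimme, 1 M) above the separated molecules at ωB97M-V/def2-TZVP//B3LYP-D3(BJ)/def2-SVP in the gas phase that comes to 36.4 kcal/mol.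

There remains the starting point of the count. The two partners form a complex on their way to the saddle point, and from that zero the optimised structures give a barrier in electronic energy above the complex of the two partners at ωB97M-V/def2-TZVP//B3LYP-D3(BJ)/def2-SVP in the gas phase that comes to 25.0 kcal/mol. The free energy from that zero is a barrier in free energy (harmonic, 1 atm) above the complex of the two partners at ωB97M-V/def2-TZVP//B3LYP-D3(BJ)/def2-SVP in the gas phase that comes to 29.2 kcal/mol. As for the distance between the two zeros at the level of the geometries, counted from the complex of the two partners the barrier in electronic energy at B3LYP-D3(BJ)/def2-SVP in the gas phase is 5.8 kcal/mol higher than counted from the separated molecules. Keep basis-set superposition in mind: with a double-zeta basis, partners that sit close use each other's basis functions, so the complex and the saddle point both come out a few kcal/mol too low relative to the separated molecules.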